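Start with the groups on the reacting atoms, which you can read straight from the drawing: `C[N+:9](C)([CH2:3][CH:5]=[CH2:1])[CH-:7][c:4]1cc(F)cc(F)c1>>C[N:9](C)[C@H:7]([CH2:1][CH:5]=[CH2:3])[c:4]1cc(F)cc(F)c1`. The step drawn here, read from left to right, is a [2,3]-sigmatropic rearrangement of an allylic sulfonium or ammonium ylide.

What is the molecule on the left? Its centre is N9, an ammonium nitrogen with a formal positive charge and four carbon substituents: two methyl groups, an allyl chain attached through C3, and C7. What sits on C7? It has a formal negative charge, one hydrogen and an aromatic ring attached at C4. That ring has a fluorine on each of the two positions meta to C4. The allyl chain runs from the methylene carbon C3 through C5, which has one hydrogen, to the terminal methylene carbon C1, and the double bond joins C5 and C1.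

What is the molecule on the right? It has no formal charge. N9 is a neutral amine nitrogen with three substituents: its two methyl groups and C7. C7 has four different substituents: hydrogen, N9, the fluorinated ring at C4 and the methylene carbon C1, and the drawing gives this centre one definite configuration. The chain ends in a vinyl group, with C5 doubly bonded to the terminal methylene carbon C3.

Which bonds change? C1-C7 forms, a new carbon-carbon bond, and C3-N9 breaks. Within the chain, C5-C3 rises to a double bond and C1-C5 drops to a single bond.

By reaction energy is meant the difference between the reactant and the product, each at its lowest located minimum; both levels are run on one set of geometries, from B3LYP-D3(BJ)/def2-SVP; the comparison is of electronic energies in the gas phase. From B3LYP-D3(BJ)/def2-SVP to B3LYP-D3(BJ)/def2-TZVP this step's reaction energy goes from -51.3 kcal/mol to -50.1 kcal/mol, a shift of +1.2 kcal/mol. Over 43 counted steps of this class, the shift has a median of +5.6 kcal/mol, eight of ten from +1.6 kcal/mol to +6.2 kcal/mol; this step is among those counted and lies under that span. For a further step in this class, the reaction energy at B3LYP-D3(BJ)/def2-TZVP is estimated as the one at B3LYP-D3(BJ)/def2-SVP plus 5.6 kcal/mol, give or take 4.0 kcal/mol (how far the span above reaches from its median); the margin is on the shift between the two levels alone, not on how accurate either level is. On this step: -51.3 kcal/mol plus 5.6 kcal/mol gives -45.7 kcal/mol; the calculation at B3LYP-D3(BJ)/def2-TZVP has -50.1 kcal/mol, 4.4 kcal/mol away, outside the margin.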